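I start with the drawing: `C[C:3]([CH3:2])=[C:1](C)[CH-:5][N+:8]#[C:10]c1ccoc1>>C[C:3](=[CH2:2])/[C:1](C)=[CH:5]\[N:8]=[CH:10]\c1ccoc1`.

C10 carries a five-membered ring with one oxygen in it. C10 is triply bonded to N8, and N8 bears the plus charge. C5 is the neighbour of N8, a carbon with one hydrogen and the minus charge. C1 stands next to C5 and carries a methyl group. C3 is double-bonded to C1 and carries two methyl groups. One of those is C2, and the hydrogen that travels, H2, sits on it.

Now I read the changes. H2-C2 breaks. H2-C10 forms. C2-C3 rises to a double bond. C3-C1 drops to a single bond. C1-C5 rises to a double bond. N8-C10 drops from a triple to a double bond. The product carries no formal charges.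

As drawn, from left to right, this step is a [1,6] shift of hydrogen from a methyl group, cis to the dipole on the far carbon of the vinyl group, to the nitrile carbon of a C-vinyl nitrile ylide, giving a 2-azatriene.

The saddle point and the minima on both sides were optimised at B3LYP-D3(BJ)/def2-SVP. Every other level I use is a single point on those geometries. I have three questions. How high is the barrier at the geometry's own level? What does each other level give? How far does each value stand from the geometry's own?

The setting, unless another is named: electronic energy, B3LYP-D3(BJ)/def2-SVP, the gas phase, with a barrier measured from the reactant at its lowest located minimum. I take the first question now: the step has to pass an 11.5 kcal/mol barrier in electronic energy above the reactant at its lowest located minimum at B3LYP-D3(BJ)/def2-SVP in the gas phase.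

Next the single points, one basis set after another. The calculation puts the step at a 13.1 kcal/mol barrier in electronic energy above the reactant at its lowest located minimum at B3LYP/6-31G(d)//B3LYP-D3(BJ)/def2-SVP in the gas phase. The second basis set brings a 13.3 kcal/mol barrier in electronic energy above the reactant at its lowest located minimum at B3LYP/def2-SVP//B3LYP-D3(BJ)/def2-SVP in the gas phase. I move to the next name on my list, and there the step shows an 11.0 kcal/mol barrier in electronic energy above the reactant at its lowest located minimum at PBE0-D3(BJ)/def2-TZVP//B3LYP-D3(BJ)/def2-SVP in the gas phase. Two levels remain. The first of them gives a 13.6 kcal/mol barrier in electronic energy above the reactant at its lowest located minimum at ωB97X-D/def2-TZVP//B3LYP-D3(BJ)/def2-SVP in the gas phase. The second gives a 14.2 kcal/mol barrier in electronic energy above the reactant at its lowest located minimum at ωB97M-V/def2-TZVP//B3LYP-D3(BJ)/def2-SVP in the gas phase.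

I turn to the two ends of the path and keep the same order. I start from a reaction energy of -25.6 kcal/mol in electronic energy between the reactant and the product, each at its lowest located minimum at B3LYP-D3(BJ)/def2-SVP in the gas phase. Then come a reaction energy of -26.4 kcal/mol in electronic energy between the reactant and the product, each at its lowest located minimum at B3LYP/6-31G(d)//B3LYP-D3(BJ)/def2-SVP in the gas phase and a reaction energy of -25.0 kcal/mol in electronic energy between the reactant and the product, each at its lowest located minimum at B3LYP/def2-SVP//B3LYP-D3(BJ)/def2-SVP in the gas phase. Next stands a reaction energy of -26.3 kcal/mol in electronic energy between the reactant and the product, each at its lowest located minimum at PBE0-D3(BJ)/def2-TZVP//B3LYP-D3(BJ)/def2-SVP in the gas phase. The pair that remains has a reaction energy of -26.9 kcal/mol in electronic energy between the reactant and the product, each at its lowest located minimum at ωB97X-D/def2-TZVP//B3LYP-D3(BJ)/def2-SVP in the gas phase and a reaction energy of -28.8 kcal/mol in electronic energy between the reactant and the product, each at its lowest located minimum at ωB97M-V/def2-TZVP//B3LYP-D3(BJ)/def2-SVP in the gas phase.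

That leaves my third question, and I go through the levels once more.

Set against B3LYP-D3(BJ)/def2-SVP, B3LYP/6-31G(d)//B3LYP-D3(BJ)/def2-SVP raises the barrier, counted from the reactant at its lowest located minimum, by 1.6 kcal/mol; both barriers are in electronic energy in the gas phase.

The dispersion term has a line of its own, and I place it here. At B3LYP-D3(BJ)/def2-SVP, in electronic energy, the D3(BJ) dispersion term lowers the barrier, counted from the reactant at its lowest located minimum, by 1.8 kcal/mol.

On to the next level. Set against B3LYP-D3(BJ)/def2-SVP, PBE0-D3(BJ)/def2-TZVP//B3LYP-D3(BJ)/def2-SVP moves the barrier, counted from the reactant at its lowest located minimum, by 0.5 kcal/mol: the two values count as about the same; both barriers are in electronic energy in the gas phase.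

Two shifts are left. Set against B3LYP-D3(BJ)/def2-SVP, ωB97X-D/def2-TZVP//B3LYP-D3(BJ)/def2-SVP raises the barrier, counted from the reactant at its lowest located minimum, by 2.1 kcal/mol; both barriers are in electronic energy in the gas phase.

I finish with the last level on my list. Set against B3LYP-D3(BJ)/def2-SVP, ωB97M-V/def2-TZVP//B3LYP-D3(BJ)/def2-SVP raises the barrier, counted from the reactant at its lowest located minimum, by 2.7 kcal/mol; both barriers are in electronic energy in the gas phase.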